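Notes to self on the azide plus enal cycloaddition, read off the drawings before any numbers.

The azide is `COc1ccc([N:6]=[N+:7]=[N-:4])cc1`. N6 is the nitrogen attached to the aryl ring, which carries a methoxy group at the position opposite N6. N7 is the middle nitrogen with the formal positive charge, and N4 is the terminal one with the formal negative charge. The alkene partner is `C/[CH:3]=[CH:5]/C=O`. C3 bears the methyl group, C5 bears the aldehyde group, and the double bond is drawn trans. The product is `COc1ccc([N:6]2[N:7]=[N:4][C@@H:3](C)[C@@H:5]2C=O)cc1`, a five-membered ring made of three nitrogens and two carbons.

Two new bonds are needed. N6-C5 forms, joining the aryl-bearing nitrogen to the carbon next to the aldehyde. N4-C3 forms, joining the terminal nitrogen to the methyl-bearing carbon. C5-C3 drops to a single bond. In the drawn product N6-N7 is single and N7-N4 is double, and the formal charges are gone. The reacting atoms form a ring of five atoms at the transition state, and the enal there is s-trans.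

Questions to carry along the path. How long are the two forming bonds at the top, and what bond orders do they have? Where in the bond-changing stretch does the transition state lie? Does the path have one stage or several? How high is the climb?

Conventions, stated once: bond orders are Wiberg bond orders in the IAO basis, and what follows is electronic energy at B3LYP-D3(BJ)/def2-SVP in the gas phase wherever nothing else is named, with each barrier counted from the complex of the two partners.

Start at the top of the profile and look at the two nitrogen-carbon contacts, the one at the aldehyde-bearing carbon and the one at the methyl-bearing carbon. In the calculation, 46% into the stretch of the path in which the bonds change, the electronic energy at B3LYP-D3(BJ)/def2-SVP in the gas phase stands at 19.8 kcal/mol above the complex of the two partners; N6-C5 is 2.16 Å long (bond order 0.31), N4-C3 is 2.02 Å long (0.43). That point is the saddle point itself: the transition state comes at 46% of the stretch of the path in which the bonds change. On how to classify that position, judged by how far the bond changes have come, the transition state is early.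

Each new bond also has its own midpoint marker on the path. For the bond at the aldehyde side, N6-C5 is half changed at 62% of the stretch of the path in which the bonds change. For the bond at the methyl side, N4-C3 is half changed at 50% of that stretch.

Next thing to check is a point on the product side of the top, again watching both contacts and the energy. There, 74% into the stretch of the path in which the bonds change, the electronic energy at B3LYP-D3(BJ)/def2-SVP in the gas phase stands at 10.4 kcal/mol above the complex of the two partners; N6-C5 is 1.91 Å long (bond order 0.62), N4-C3 is 1.67 Å long (0.81).

Is there any pause or second episode of bond change between those points? For the overall shape, along the path the bonds change in one stage.

Finally the height of the climb, at the geometry's own level and then with the second functional on the same geometry. The path's own profile has a barrier in electronic energy above the complex of the two partners at B3LYP-D3(BJ)/def2-SVP in the gas phase that comes to 19.8 kcal/mol. The single-point refinement yields a barrier in electronic energy above the complex of the two partners at ωB97M-V/def2-TZVP//B3LYP-D3(BJ)/def2-SVP in the gas phase that comes to 24.4 kcal/mol.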